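The bonds to be made and broken are read from `C[N+:5](C)([CH2:4][C:7](N1CCCC1)=[CH2:2])[O-:9]>>C[N:5](C)[O:9][CH2:2][C:7](N1CCCC1)=[CH2:4]`: C2-O9 forms and C4-N5 breaks. The step drawn here, read from left to right, is a [2,3]-Meisenheimer rearrangement of an allylic amine oxide. The reactant, `[CH2:2]=[C:7]([CH2:4][N+:5](C)(C)[O-:9])N1CCCC1`, is an overall neutral molecule with formal charges on two neighbouring atoms: N5 carries the positive charge and O9, bonded to it, the negative one. Besides O9, N5 bears two methyl groups and the methylene carbon C4. C4 is bonded to C7, and C7 carries the nitrogen of a five-membered pyrrolidine ring and a double bond to the terminal methylene carbon C2. Along the open chain O9, N5, C4, C7, C2, the end atoms are the ones that join. As drawn, C2-C7 drops to a single bond and C7-C4 rises to a double bond. The product, `[CH2:4]=[C:7]([CH2:2][O:9][N:5](C)C)N1CCCC1`, has O9 between C2 and an uncharged N5, and C4 is now the terminal methylene carbon. Barriers from the reactant at its lowest located minimum, in electronic energy, in the gas phase, on geometries optimised at B3LYP-D3(BJ)/def2-SVP. At B3LYP/def2-SVP this step's barrier is 16.7 kcal/mol, at B3LYP-D3(BJ)/def2-SVP 16.4 kcal/mol: a move by -0.3 kcal/mol. The moves of 91 steps computed alike in its class have the median -0.5 kcal/mol; eight of ten moves range from -1.2 kcal/mol to +0.2 kcal/mol: this step lies inside that span. Little comes from the class's median move, -0.5 kcal/mol, so look to the allowance; for a next step of this class computed alike, add the class's median to its barrier at B3LYP/def2-SVP and allow 0.7 kcal/mol either way for the barrier at B3LYP-D3(BJ)/def2-SVP: eight of ten or more of the counted steps lay inside. By themselves this step's two barriers differ by 0.3 kcal/mol; counting the median in, the sum is 16.2 kcal/mol, the distance 0.2 kcal/mol: within the allowance. This step belongs to the 91 steps counted. This step's barrier is better taken from ωB97M-V/def2-TZVP, which on the same geometries gives 27.7 kcal/mol.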